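`C[C:3](N)([CH2:5]O)[CH2:2][CH:7]=O`

Which bonds have to be made and broken among C2, C3, C5 and C7? Read them off the reaction as drawn: `C[C:3](N)([CH2:5]O)[CH2:2][CH:7]=O>>C[C:3](N)=[CH2:2].O=[CH:7][CH2:5]O`. A carbon-carbon bond forms, two carbon-carbon bonds break and a carbon-carbon single bond becomes a double bond: this step and the other members of its class, steps that start from one molecule, taken from two public data sets and computed anew, share this pattern of bonds. In the steps of one class the same bonds change and the same ones share an atom; the members have at most 10 non-hydrogen atoms.

Look first at the reactant, `C[C:3](N)([CH2:5]O)[CH2:2][CH:7]=O`. What is this molecule? It is a single open-chain aldehyde with an amino alcohol part. Its branching point is C3, which bears a methyl group and an amino group and is joined to both C5 and C2. C5 is a methylene carbon with a hydroxyl group. C2 is a methylene carbon as well, with two hydrogens, and it links C3 to the aldehyde carbon C7, which bears the carbonyl oxygen and one hydrogen.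

What changes, then? C3-C5 breaks, C2-C7 breaks, C5-C7 forms, and C3-C2 rises to a double bond. At the saddle point the reacting atoms form a ring of four atoms. And what comes out? Two molecules: `[CH2:2]=[C:3](C)N`, an alkene with the methyl and amino groups on C3 and a methylene end at C2, and `O=[CH:7][CH2:5]O`, in which the aldehyde carbon C7 now bears C5 and its hydroxyl group.

B3LYP-D3(BJ)/def2-SVP, gas phase, for energies, geometries and harmonic frequencies alike; in this class one molecule passes through the saddle point, and both barriers count from the minimum at the reactant end of the path. At absolute zero the vibrations still hold energy, the zero-point energy; its change up to the saddle point corrects the electronic barrier. With zero-point energy the barrier of this step reads 55.1 kcal/mol, in electronic energy 57.3 kcal/mol: they differ by the correction, -2.2 kcal/mol. -2.8 kcal/mol is the median correction over 406 of the class's steps, and -3.8 kcal/mol to -2.0 kcal/mol holds four in five of them; the step told here lies inside that range. A margin of 1.0 kcal/mol around the electronic barrier less 2.8 kcal/mol took in at least four in five of these steps: keep it for a further step. Checked on this step itself: 54.5 kcal/mol from the rule, 55.1 kcal/mol from the calculation, a distance of 0.6 kcal/mol, inside the margin. This step's electronic barrier is better taken from ωB97M-V/def2-TZVP, which on the same geometries gives 64.8 kcal/mol.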